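I begin with the drawing: `[Pd+:1]<-1(<-[CH2:3]=[CH2:4]1)(<-[P:5](C)(C)C)(<-[P:6](C)(C)C)[c:2]1cc(/C=C/C(=O)N2C(N(C(=O)C(C)(C)C)CC2)=O)ccc1>>[Pd+:1]<-1<-2(<-[P:6](C)(C)C)([CH2:4][CH2:3][c:2]32cccc([cH]13)/C=C/C(N1C(=O)N(CC1)C(C(C)(C)C)=O)=O)<-[P:5](C)(C)C`. I start at the tert-butyl group and walk inward. Its carbonyl sits on a nitrogen of a saturated ring, and that ring also holds a urea carbonyl and a second nitrogen. The second nitrogen carries another carbonyl, then an alkene chain, then a benzene ring. One ring carbon lies between that chain and C2. C2 is bonded to Pd1, and there the walk ends. Geometries and energies are those of the neural network potential OrbMol v2. Now I read the metal. The ligands of Pd1 at the start include two trimethylphosphine ligands. C3 and C4 form the ethylene held side-on. What happens here is the shift of an aryl carbon from cationic palladium to a bound alkene. In the drawing C2-C3 forms while Pd1-C3 breaks, Pd1-C2 loosens, Pd1-C4 goes from dative to single and C3-C4 drops from double to single. Does anything sit outside the drawn cation? The complex is a cation with one charge, taken without a counterion. Must the alkene turn before it reacts? The alkene starts in the plane of the other ligands, so no turn from an upright form is in the barrier. What sits across the metal from the carbons involved? At the start C2 stands across Pd1 from P6, at the end C4 from P5; forms with the ligands rearranged were not computed. Where does the ring finish? The ring that moved stays on Pd1 at the end, side-on through C2 and its neighbour. How far must C2 travel to reach C3? C2-C3 moves from 2.63 Å in the first minimum to 2.05 Å at the saddle point and to 1.52 Å in the second minimum. What happens to the bonds on Pd1 meanwhile? Pd1-C2 runs from 2.06 Å in the first minimum to 2.15 Å at the transition state. Pd1-C3 is 2.37 Å in the first minimum, 2.33 Å at the saddle point and 2.74 Å in the second minimum. At the transition state Pd1-C4 is 2.12 Å, in the second minimum 2.07 Å. What about the old alkene bond? C4-C3 stands at 1.42 Å at the transition state, against 1.35 Å in the first minimum and 1.52 Å in the second minimum. And the phosphorus atoms? Pd1-P6 is 2.41 Å in the first minimum, 2.32 Å in the transition state and 2.24 Å in the second minimum. At the transition state Pd1-P5 stands at 2.35 Å; it is 2.30 Å in the first minimum and 2.40 Å in the second minimum. In the first minimum the angle P6-Pd1-P5 is 95°, at the transition state 95°, in the second minimum 100°. Now I turn to the energies. OrbMol v2 approximates ωB97M-V/def2-TZVPD; a small network trained at this level on like steps corrected its electronic energies. I note the reference next. Numbers mean gas-phase electronic energy, measured from the starting minimum. I read off a barrier that comes to 6.9 kcal/mol. A single initial conformer lies behind the barrier. Counted from the start, the final form is 25.3 kcal/mol lower, and I am left with 32.2 kcal/mol for the reverse step. Just this one step of the cycle was calculated.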